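Start with the drawing: `O=c1o[cH:6][cH:4][cH:7][c:3]1F.Br[C:8]#[CH:1]>>O=C1O[C@@H:6]2[CH:4]=[CH:7][C@@:3]1(F)[CH:1]=[C:8]2Br`. In the ring, C3 carries the fluorine and is bonded to the carbonyl carbon, while C6 carries a hydrogen and is bonded to the ring oxygen. In the alkyne, C8 carries the bromine and C1 a hydrogen. Two bonds form, C3-C1 and C6-C8, so the bromine ends up on the carbon joined to C6 and the fluorine on a carbon joined to C1. C7-C4 rises to a double bond. C3-C7 drops to a single bond, and so does C4-C6, while C1-C8 drops from a triple to a double bond. The step drawn here, read from left to right, is a Diels-Alder reaction of a 2-pyrone with an alkyne.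

What has to be known before anyone quotes a barrier for this step? How high does the saddle point stand, and above what? Which kind of energy is meant? Does the number move when the kind of energy changes, and by how much? Barriers are counted from the separated molecules; unless something else is named they are given in electronic energy, in the gas phase, at ωB97M-V/def2-TZVP//B3LYP-D3(BJ)/def2-SVP.

For this step the calculation gives a barrier of 21.0 kcal/mol in electronic energy above the separated molecules at ωB97M-V/def2-TZVP//B3LYP-D3(BJ)/def2-SVP in the gas phase. A sceptic asks next what that bare number leaves out. Zero-point energy is the vibrational energy that a molecule keeps even in its lowest vibrational state. With that term included, the saddle point stands at a barrier of 21.6 kcal/mol in electronic energy with zero-point energy above the separated molecules at ωB97M-V/def2-TZVP//B3LYP-D3(BJ)/def2-SVP in the gas phase. Next comes the enthalpy, with a barrier of 21.0 kcal/mol in enthalpy above the separated molecules at ωB97M-V/def2-TZVP//B3LYP-D3(BJ)/def2-SVP in the gas phase.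

And the free energy? Its harmonic form gives a barrier of 33.0 kcal/mol in free energy (harmonic, 1 atm) above the separated molecules at ωB97M-V/def2-TZVP//B3LYP-D3(BJ)/def2-SVP in the gas phase. How big is that shift when it is taken on its own? Going from electronic energy to free energy (harmonic, 1 atm) at B3LYP-D3(BJ)/def2-SVP in the gas phase raises the barrier, counted from the separated molecules, by 12.0 kcal/mol.

What happens when the low modes are handled differently? The treatment after Grimme brings a barrier of 33.3 kcal/mol in free energy (low modes after Grimme, 1 atm) above the separated molecules at ωB97M-V/def2-TZVP//B3LYP-D3(BJ)/def2-SVP in the gas phase.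

The standard state remains to be examined. Harmonic modes with the other standard state give a barrier of 31.1 kcal/mol in free energy (harmonic, 1 M) above the separated molecules at ωB97M-V/def2-TZVP//B3LYP-D3(BJ)/def2-SVP in the gas phase. The Grimme treatment with that same standard state gives a barrier of 31.4 kcal/mol in free energy (low modes after Grimme, 1 M) above the separated molecules at ωB97M-V/def2-TZVP//B3LYP-D3(BJ)/def2-SVP in the gas phase.

One question is left: where does the step lead? The step has a -36.8 kcal/mol reaction energy in electronic energy between the minima at the two ends of the path at B3LYP-D3(BJ)/def2-SVP in the gas phase. The path shows a -41.0 kcal/mol reaction energy in electronic energy between the minima at the two ends of the path at ωB97M-V/def2-TZVP//B3LYP-D3(BJ)/def2-SVP in the gas phase.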